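A: Take `C[C:7]1(C)O[C:9](N)=[N:1][C:5]1=O>>C[C:7]1(C)O[C:9]1(N)[N:1]=[C:5]=O`. C7-C9 is the bond to make and C7-C5 the bond to break.

B: What else changes in the drawing?

A: C5-N1 rises to a double bond, and C9-N1 drops to a single bond.

B: And what stays in place?

A: The two methyl groups stay on C7, the amino group stays on C9, and the carbonyl oxygen stays on C5. The ring oxygen remains bonded to both C7 and C9, so the new C7-C9 bond closes a three-membered ring. The five-membered ring of the reactant is gone once C7-C5 breaks.

B: What do the reacting atoms form at the saddle point?

A: There C7, C9, N1 and C5 form a ring of four atoms. The saddle point and the minima on both sides were optimised at B3LYP-D3(BJ)/def2-SVP in the gas phase. Each other level here is a single point on those structures.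

B: Then two things are open. How high is the barrier at the level of the geometry, and how far does the number differ at the other levels?

A: One convention comes ahead of the numbers: barriers are counted from the minimum at the reactant end of the path; unless something else is named they are given in electronic energy, in the gas phase, at B3LYP-D3(BJ)/def2-SVP. The calculation gives a 77.3 kcal/mol barrier in electronic energy above the minimum at the reactant end of the path at B3LYP-D3(BJ)/def2-SVP in the gas phase.

B: And what separates the two ends of the step?

A: The step carries a 36.3 kcal/mol reaction energy in electronic energy between the minima at the two ends of the path at B3LYP-D3(BJ)/def2-SVP in the gas phase.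

B: Next comes the level that leaves out the dispersion term on the same basis set. What does it give for the barrier?

A: Single points on the same structures yield a 77.5 kcal/mol barrier in electronic energy above the minimum at the reactant end of the path at B3LYP/def2-SVP//B3LYP-D3(BJ)/def2-SVP in the gas phase. For the step as a whole they yield a 35.5 kcal/mol reaction energy in electronic energy between the minima at the two ends of the path at B3LYP/def2-SVP//B3LYP-D3(BJ)/def2-SVP in the gas phase.

B: What does the dispersion term do to the barrier?

A: At B3LYP-D3(BJ)/def2-SVP, in electronic energy, the D3(BJ) dispersion term moves the barrier, counted from the minimum at the reactant end of the path, by 0.1 kcal/mol, which counts as about the same.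

B: Now the level with another functional and another basis set. What comes out there?

A: The single point on the saddle point yields a 76.9 kcal/mol barrier in electronic energy above the minimum at the reactant end of the path at M06-2X/def2-TZVP//B3LYP-D3(BJ)/def2-SVP in the gas phase. Those on the two minima bring a 34.4 kcal/mol reaction energy in electronic energy between the minima at the two ends of the path at M06-2X/def2-TZVP//B3LYP-D3(BJ)/def2-SVP in the gas phase.

B: And the shift against the level of the geometry?

A: Going from B3LYP-D3(BJ)/def2-SVP to M06-2X/def2-TZVP//B3LYP-D3(BJ)/def2-SVP, in electronic energy in the gas phase, moves the barrier, counted from the minimum at the reactant end of the path, by 0.4 kcal/mol, which counts as about the same.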